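Which bonds are made and broken in `[BH3-:4][NH3+:8].C/[N:1]=[CH:5]/c1cc(F)cc(F)c1>>[BH2:4][NH2:8].C[NH:1][CH2:5]c1cc(F)cc(F)c1`, and what barrier does this step carry? As drawn, from left to right, this step is a transfer of two hydrogens from an amine borane to an imine. Two bonds have to form, H8-N1 and H4-C5, and two have to break, H8-N8 and B4-H4. The amine borane is ammonia borane, `[BH3-:4][NH3+:8]`: B4 carries three hydrogens, H4 among them, and a formal negative charge, while N8 carries three hydrogens, H8 among them, and a formal positive charge. The imine, `C/[N:1]=[CH:5]/c1cc(F)cc(F)c1`, has a methyl group on N1 and, on C5, one hydrogen and a benzene ring with two fluorines, each meta to the ring carbon bonded to C5. The methyl group and the ring are drawn on opposite sides of the double bond. C5-N1 drops to a single bond. The amine product `C[NH:1][CH2:5]c1cc(F)cc(F)c1` has N1 bonded to the methyl group, the former H8 and C5, and C5 now carries two hydrogens. In `[BH2:4][NH2:8]`, B4 and N8 each carry two hydrogens and no formal charge. Every barrier is taken from the separated molecules; the geometries are those optimised in the gas phase, and a solvent model enters by single-point energies on them; barriers are told in electronic energy, at B3LYP-D3(BJ)/def2-SVP. This step's barrier stands at 6.9 kcal/mol in the gas phase and at 16.3 kcal/mol in a conductor-like polarizable continuum model of acetonitrile, a shift of +9.4 kcal/mol with the change of medium. Across the 117 steps counted in this class, the shifts centre on a median of +9.4 kcal/mol, with eight of ten inside +6.9 kcal/mol to +11.1 kcal/mol; this step is one of the counted; it lies within that span. If a further step of this class is in question, its barrier in the gas phase plus 9.4 kcal/mol stands for the one in the conductor-like model of acetonitrile; the margin that goes with the estimate is 2.5 kcal/mol (so far does the span reach from its median); the margin is as wide as the shift scatters in the class and says nothing of a model's accuracy. For the step at hand, 6.9 kcal/mol plus 9.4 kcal/mol gives 16.3 kcal/mol, the very value computed in the conductor-like model of acetonitrile, to the tenth; had nothing been added, 9.4 kcal/mol would lie between the two. With the geometries unchanged, a better level, ωB97M-V/def2-TZVP, gives this step a gas-phase barrier of 14.0 kcal/mol.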